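Which bonds form and which break in each of the two cases taken up here? The first reaction is `[H]/N=[C:10](\[NH2:8])[CH2:2][C:12](C)=O>>N=[C:10]=[CH2:2].C[C:12](=O)[NH2:8]`. C2-C12 breaks and C10-N8 breaks, while C12-N8 forms. C2-C10, drawn single at the start, rises to a double bond. The second reaction is `C/[N:7]=[CH:11]\[C@@:3](C)(O)[NH2:6]>>C[N:7]1[C@H:11]([NH2:6])[C@:3]1(C)O`. Here N6-C11 forms and C3-N7 forms, while C3-N6 breaks. C11-N7, drawn double at the start, drops to a single bond.

The reactant of the first reaction, `[H]/N=[C:10](\[NH2:8])[CH2:2][C:12](C)=O`, is an open chain. At one end stands an amidine carbon, C10, which carries an imine nitrogen with one hydrogen and the amino group N8. The methylene carbon C2 joins C10 to the carbonyl carbon C12 of a methyl ketone. N8 and C12 stand at the two ends of the chain N8, C10, C2, C12, and these four reacting atoms form a ring of four atoms at the transition state. At the end N8 sits on C12 with both of its hydrogens, and C12 keeps its methyl group and its oxygen: the product `C[C:12](=O)[NH2:8]` is acetamide. What remains of the chain is `N=[C:10]=[CH2:2]`, a ketenimine, in which C2, C10 and the former imine nitrogen are linked by two cumulated double bonds. An amide group and a cumulene are there at the end that were absent at the start; the ketone and the amidine are gone.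

The reactant of the second reaction, `C/[N:7]=[CH:11]\[C@@:3](C)(O)[NH2:6]`, is also an open chain. Its imine nitrogen N7 bears a methyl group, and the imine carbon C11 bears one hydrogen. C11 is bonded to C3, a stereocentre with four different partners: C11, a methyl group, a hydroxyl group and the amino group N6. In the product `C[N:7]1[C@H:11]([NH2:6])[C@:3]1(C)O` the atoms N7, C11 and C3 make up a three-membered ring, an aziridine. The amino group N6 has moved from C3 to the neighbouring C11 with both of its hydrogens, and N7 has taken its place on C3. The hydroxyl and methyl groups stay on C3, C11 is now a drawn stereocentre as well, and the imine is gone. The reacting atoms N6, C11, N7 and C3 form a ring of four atoms at the transition state.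

Read side by side, the drawings have several things in common. Each reactant counts four carbons, two nitrogens and one oxygen. Each holds a carbon-nitrogen double bond and a primary amino group, and in each that amino group leaves one carbon for another while keeping its hydrogens. There are differences too. The first reaction gives up a carbon-carbon bond, and the second reaction keeps every one of its own. The first reaction ends with two open-chain fragments, the second reaction with a single ring compound. The oxygen is a carbonyl oxygen on the carbon that receives the amino group in the first reaction, and a hydroxyl oxygen on the carbon that gives it up in the second reaction. The hydrogen counts differ, eight against ten; the two reactants are not isomers. How far has each bond gone at the saddle point, and which goes ahead of which? The drawings are silent on both points, and this discussion leaves them open.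

On the count of molecules and on hydrogen, the first reaction turns one molecule into two, the second reaction one into one; in neither is a hydrogen among the atoms whose bonds form or break.

What does each rearrangement cost in the calculation, and how does the answer depend on the kind of energy in which it is told? All barriers here stand at ωB97M-V/def2-TZVP on geometries from B3LYP-D3(BJ)/def2-SVP in the gas phase; each barrier is counted from the minimum at the reactant end of the path. Zero-point and thermal terms come from the frequencies at B3LYP-D3(BJ)/def2-SVP, at 298.15 K. The first reaction's barrier in kcal/mol: electronic energy 67.2; with zero-point energy 65.5; enthalpy 65.1; free energy (harmonic, 1 atm) 66.9; free energy (low modes after Grimme, 1 M) 66.3. The barrier of the second reaction, kind by kind, in kcal/mol: 67.5 (electronic energy), 64.9 (with zero-point energy), 64.6 (enthalpy), 65.4 (free energy, harmonic, 1 atm), 65.1 (free energy, low modes after Grimme, 1 M).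

What does zero-point energy do to each barrier? By the calculation, adding zero-point energy moves the second reaction's barrier by -2.6 kcal/mol and the first reaction's by -1.7 kcal/mol: the second reaction's step is the lower by 0.9 kcal/mol. The next step to ask about leads from enthalpy to free energy. Here going from enthalpy to free energy (harmonic, 1 atm) moves the first reaction's barrier by +1.8 kcal/mol and the second reaction's by +0.8 kcal/mol: the first reaction's step is the higher by 1.0 kcal/mol. How does each zero-point step stand among computed reactions of its own kind? Among the 1,588 computed reactions in which one molecule ends as more the zero-point step has a median of -4.2 kcal/mol and its first and last tenth at -6.1 kcal/mol and -2.3 kcal/mol: the first reaction's, -1.7 kcal/mol, lies above the last. Among the 5,363 computed reactions in which one molecule stays one the zero-point step has a median of -2.2 kcal/mol and its first and last tenth at -3.9 kcal/mol and -0.9 kcal/mol: the second reaction's, -2.6 kcal/mol, lies between these two tenths. The last kind of energy brings a change of standard state. Moving the standard state from 1 atm to 1 M leaves both free-energy barriers as they are: in each reaction one species goes in and one saddle point comes out. Where do the two barriers stand relative to each other at the two ends of the series? The calculation finds that the two barriers, within 1.0 kcal/mol of each other in electronic energy, lie 1.2 kcal/mol apart in free energy (low modes after Grimme, 1 M), the first reaction's the higher. As to other computed pairs, the zero-point step is not the lower for the reaction whose molecule ends as more: against the run of pairs of this kind, of which 66 in 100 show it.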